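`O=[C:5]1[CH2:3][CH:7]=[C:2](Cl)[C@H:1](c2ccccc2)[O:9]1>>O=[C:5]=[O:9].Cl/[C:2]([CH:7]=[CH2:3])=[CH:1]\c1ccccc1`

`O=[C:5]1[CH2:3][CH:7]=[C:2](F)[C@@H:1](c2ccccc2)[O:9]1>>O=[C:5]=[O:9].F/[C:2]([CH:7]=[CH2:3])=[CH:1]\c1ccccc1`

Read from left to right, both reactions drawn here are of one class: each is a retro-hetero-Diels-Alder loss of carbon dioxide from a 3,6-dihydro-2-pyranone to a diene.

Both the chloro member and the fluoro member carry the same six-membered ring, made up of C1, O9, C5, C3, C7 and C2 in that order. In each, C5 is the carbonyl carbon of the ring's ester group, bonded to O9 and to the methylene carbon C3. C7 and C2 are joined by the one carbon-carbon double bond of the ring, and C1 bears a hydrogen, a phenyl group and O9. The same two bonds break in both reactions, C3-C5 and C1-O9, and no bond forms between atoms that were unbonded. Along the chain, C3-C7 rises to a double bond, C7-C2 drops to a single bond and C2-C1 rises to a double bond; O9-C5 also rises to a double bond. The one group that is changed is the halogen on C2: chlorine in the chloro member, fluorine in the fluoro member. No bond to C2 breaks; C2 stands next to C1, which loses its bond to O9. Each reaction gives carbon dioxide, built from C5, O9 and the carbonyl oxygen, and a diene whose chain runs C3, C7, C2, C1, with the halogen on C2 and the phenyl group on C1.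

Gaps of 1.0 kcal/mol or less are left uncalled; both levels use one set of geometries, optimised at B3LYP-D3(BJ)/def2-SVP; the numbers compared are electronic energies in the gas phase; either member's barrier starts from the reactant at its lowest located minimum. At M06-2X/def2-TZVP the calculation gives 43.6 kcal/mol for the chloro member and 42.2 kcal/mol for the fluoro member; the fluoro member's is the lower by 1.4 kcal/mol. At ωB97M-V/def2-TZVP the barrier is 42.6 kcal/mol for the chloro member and 41.0 kcal/mol for the fluoro member: the fluoro member has the lower barrier, by 1.6 kcal/mol. From M06-2X/def2-TZVP to ωB97M-V/def2-TZVP the chloro member's barrier moves by -1.0 kcal/mol and the fluoro member's by -1.2 kcal/mol; taken as the fluoro member's barrier less the chloro member's, the gap is -1.4 kcal/mol at M06-2X/def2-TZVP and -1.6 kcal/mol at ωB97M-V/def2-TZVP, a move of 0.2 kcal/mol. For the 387 pairs counted in this class, which 306 reactions make up, a barrier's move has a median size of 1.5 kcal/mol, a gap's move one of 0.2 kcal/mol, and eight of ten gaps move by no more than 0.4 kcal/mol; 255 of the pairs have a gap that is called at M06-2X/def2-TZVP: at ωB97M-V/def2-TZVP the order is kept in 243 of these, turned round in none and too close to call in 12; the count takes in this pair too. For a further pair of this class, what the gap is at M06-2X/def2-TZVP serves as the estimate at ωB97M-V/def2-TZVP, and eight of ten stay within 0.4 kcal/mol of that; a single barrier is another matter: its median move, 1.5 kcal/mol, is at least twice the gap's, 0.2 kcal/mol; none of these numbers says how accurate either level is. The gap of this pair moves by 0.2 kcal/mol, which lies within the 0.4 kcal/mol that covers eight cases of ten; the order of the two holds, with the fluoro member the lower at M06-2X/def2-TZVP as at ωB97M-V/def2-TZVP.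

How often such an estimate holds was counted on some computed cases of the class; for further cases it may hold less often.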